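`C[BH-:8](C)[N+:7](C)=[C:9]1CCC1`

Which number is "the barrier" of this step, when several get quoted for one and the same saddle point?

Let us begin with the drawing. B8 carries two methyl groups and the hydrogen H8, and it is bonded to N7, with a formal negative charge on boron. N7 carries a methyl group and a formal positive charge, and it is double-bonded to C9. C9 is a ring atom. The ring in the drawing has four carbon atoms.

Here is the step as drawn: `C[BH-:8](C)[N+:7](C)=[C:9]1CCC1>>C[B:8](C)[N:7](C)[CH:9]1CCC1`. H8-C9 forms and B8-H8 breaks, and C9-N7 drops to a single bond. Both formal charges are gone on the product side.

As drawn, from left to right, this step is a hydride shift from boron to carbon in the Lewis adduct of a borane and an imine. The step starts from the Lewis adduct of the borane and the imine, and the B-N bond stays; the saddle point and the path are computed here for that adduct alone, in the gas phase.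

Now your question splits in three. How high is the saddle point in bare electronic energy? How far does that figure shift from one kind of energy to the next? And from which starting point is it counted?

Let us fix the ground: what follows is electronic energy at ωB97M-V/def2-TZVP on geometries from B3LYP-D3(BJ)/def2-SVP in the gas phase, with each barrier counted from the reactant at its lowest located minimum, wherever nothing else is named. On that footing the step has a 27.2 kcal/mol barrier in electronic energy above the reactant at its lowest located minimum at ωB97M-V/def2-TZVP//B3LYP-D3(BJ)/def2-SVP in the gas phase.

Next on the ladder comes a 26.1 kcal/mol barrier in electronic energy with zero-point energy above the reactant at its lowest located minimum at ωB97M-V/def2-TZVP//B3LYP-D3(BJ)/def2-SVP in the gas phase.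

The enthalpy of activation is the difference in enthalpy between the transition state and the reactant. For this step the calculation gives a 25.7 kcal/mol barrier in enthalpy above the reactant at its lowest located minimum at ωB97M-V/def2-TZVP//B3LYP-D3(BJ)/def2-SVP in the gas phase. At B3LYP-D3(BJ)/def2-SVP in the gas phase, enthalpy in place of electronic energy lowers the barrier, counted from the reactant at its lowest located minimum, by 1.5 kcal/mol.

Free energy is the next kind, and here the step has a 27.4 kcal/mol barrier in free energy (harmonic, 1 atm) above the reactant at its lowest located minimum at ωB97M-V/def2-TZVP//B3LYP-D3(BJ)/def2-SVP in the gas phase. At B3LYP-D3(BJ)/def2-SVP in the gas phase, free energy (harmonic, 1 atm) in place of electronic energy moves the barrier, counted from the reactant at its lowest located minimum, by 0.2 kcal/mol: the two values count as about the same.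

A separate treatment of the low modes leaves the step with a 26.8 kcal/mol barrier in free energy (low modes after Grimme, 1 atm) above the reactant at its lowest located minimum at ωB97M-V/def2-TZVP//B3LYP-D3(BJ)/def2-SVP in the gas phase. At B3LYP-D3(BJ)/def2-SVP in the gas phase, free energy (low modes after Grimme, 1 atm) in place of electronic energy moves the barrier, counted from the reactant at its lowest located minimum, by 0.4 kcal/mol: the two values count as about the same.

Then comes the standard state, and the change of it gives a 27.4 kcal/mol barrier in free energy (harmonic, 1 M) above the reactant at its lowest located minimum at ωB97M-V/def2-TZVP//B3LYP-D3(BJ)/def2-SVP in the gas phase. With the low modes treated separately, the same change gives a 26.8 kcal/mol barrier in free energy (low modes after Grimme, 1 M) above the reactant at its lowest located minimum at ωB97M-V/def2-TZVP//B3LYP-D3(BJ)/def2-SVP in the gas phase.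

What about the starting point? Every barrier so far is counted from the reactant at its lowest located minimum. The minimum at the reactant end of the path is a starting point of its own, and from there the step has a 27.1 kcal/mol barrier in electronic energy above the minimum at the reactant end of the path at ωB97M-V/def2-TZVP//B3LYP-D3(BJ)/def2-SVP in the gas phase.

Where does the step lead?

The step shows a -27.2 kcal/mol reaction energy in electronic energy between the minima at the two ends of the path at ωB97M-V/def2-TZVP//B3LYP-D3(BJ)/def2-SVP in the gas phase.

The other level gives a -26.9 kcal/mol reaction energy in electronic energy between the minima at the two ends of the path at B3LYP-D3(BJ)/def2-SVP in the gas phase.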